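On the left, `FC(F)[CH2:1][OH:6]` is a primary alcohol: C1 carries the hydroxyl oxygen O6, which bears H6, and the hydrogen H1, and the neighbouring carbon is a difluoromethyl group. The second molecule, `[O:8]=[C:2]1CCCC1`, is a ketone with a five-membered ring. Its carbonyl carbon C2 is double-bonded to O8. As drawn, the step is `FC(F)[CH2:1][OH:6].C1CC[C:2](=[O:8])C1>>FC(F)[CH:1]=[O:6].C1CC[CH:2]([OH:8])C1`. The step drawn here, read from left to right, is an uncatalysed transfer of two hydrogens from an alcohol to a carbonyl group. Two bonds form, H1-C2 and H6-O8, and two break, H1-C1 and O6-H6. In the same step, C1-O6 rises to a double bond and C2-O8 drops to a single bond.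

The forecaster pictured both hydrogens moving through one cyclic arrangement with no catalyst, no metal and no base. It reasoned that breaking the strong H1-C1 bond would be costly and that negative charge gathering on O8 would find no relief until H6 had finished its move. It thought the difluoromethyl group next to C1 would make H1 less hydridic and would push the barrier up. The forecaster reasoned that alkyl substitution would favour a ketone over an aldehyde and that this exchange should therefore cost energy. It thought the difluoromethyl group would make the aldehyde formed here a poor product. It supposed that the ring might give a small partial offset once its carbonyl carbon turned tetrahedral, which is probably mistaken, since that change adds eclipsing strain in a five-membered ring. The forecaster concluded that the step should be endothermic.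

How high is the climb? What follows is electronic energy at ωB97M-V/def2-TZVP on geometries from B3LYP-D3(BJ)/def2-SVP in the gas phase wherever nothing else is named, with each barrier counted from the separated molecules. The calculation finds a barrier of 35.4 kcal/mol in electronic energy above the separated molecules at ωB97M-V/def2-TZVP//B3LYP-D3(BJ)/def2-SVP in the gas phase. The blind forecast of 44.0 kcal/mol for the barrier in electronic energy above the separated molecules at ωB97M-V/def2-TZVP//B3LYP-D3(BJ)/def2-SVP in the gas phase was 8.6 kcal/mol too high.

The two molecules can also start from the complex that they form, the minimum at the reactant end of the path. This second count yields a barrier of 45.3 kcal/mol in electronic energy above the complex of the two partners at ωB97M-V/def2-TZVP//B3LYP-D3(BJ)/def2-SVP in the gas phase. The level of the geometries has its own distance between the two zeros. Counted from the complex of the two partners the barrier in electronic energy at B3LYP-D3(BJ)/def2-SVP in the gas phase is 14.7 kcal/mol higher than counted from the separated molecules. The depth of the complex is no sharp number here: in a double-zeta basis close partners borrow each other's basis functions, and that lowers both the complex and the transition state by a few kcal/mol against the separated molecules.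

The count from the separated molecules now returns, with the geometries kept and the level varied. On the geometries optimised at B3LYP-D3(BJ)/def2-SVP, the saddle point's and those of the minima on both sides, the barrier in electronic energy above the separated molecules in the gas phase comes to 25.0 kcal/mol at B3LYP-D3(BJ)/def2-SVP, 34.7 kcal/mol at M06-2X/def2-TZVP, 29.0 kcal/mol at PBE0-D3(BJ)/def2-TZVP, 34.5 kcal/mol at ωB97X-D/6-311+G(d,p) and 35.4 kcal/mol at ωB97M-V/def2-TZVP. Taking the levels in turn, set against B3LYP-D3(BJ)/def2-SVP, PBE0-D3(BJ)/def2-TZVP//B3LYP-D3(BJ)/def2-SVP raises the barrier, counted from the separated molecules, by 4.0 kcal/mol, both in electronic energy in the gas phase. Next, set against B3LYP-D3(BJ)/def2-SVP, ωB97X-D/6-311+G(d,p)//B3LYP-D3(BJ)/def2-SVP raises the barrier, counted from the separated molecules, by 9.5 kcal/mol, both in electronic energy in the gas phase. Then set against B3LYP-D3(BJ)/def2-SVP, M06-2X/def2-TZVP//B3LYP-D3(BJ)/def2-SVP raises the barrier, counted from the separated molecules, by 9.7 kcal/mol, both in electronic energy in the gas phase.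

Where does the step lead? The step has a 22.6 kcal/mol reaction energy in electronic energy between the minima at the two ends of the path at ωB97M-V/def2-TZVP//B3LYP-D3(BJ)/def2-SVP in the gas phase. The same path has a 23.7 kcal/mol reaction energy in electronic energy between the minima at the two ends of the path at B3LYP-D3(BJ)/def2-SVP in the gas phase. The two sides have a 15.2 kcal/mol reaction energy in electronic energy between the separate, relaxed molecules of the two sides at ωB97M-V/def2-TZVP//B3LYP-D3(BJ)/def2-SVP in the gas phase. The blind forecast of 7.0 kcal/mol for the reaction energy in electronic energy between the separate, relaxed molecules of the two sides at ωB97M-V/def2-TZVP//B3LYP-D3(BJ)/def2-SVP in the gas phase was 8.2 kcal/mol too low.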